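Which bonds have to be made and broken in `C[CH:6]=[N+:9]=[N-:4].CCOC(=O)C[C:7]#[CH:1]>>CCOC(=O)C[C:7]1=[CH:1][N:4]=[N:9][C@@H:6]1C`? The step drawn here, read from left to right, is a 1,3-dipolar cycloaddition of a diazo compound to an alkyne. Two bonds form, C6-C7 and N4-C1; C6-N9 drops to a single bond, and C7-C1 drops to a double bond. What do you start from? The diazo compound is diazoethane: C6 carries a methyl group and one hydrogen and is doubly bonded to N9, which bears the formal plus charge, while the terminal N4 bears the formal minus charge. And the alkyne? Its C1 end carries one hydrogen, and its C7 end carries a methylene group bonded to the carbonyl carbon of an ethyl ester group. What do you get from the two? You get a five-membered ring of C7, C1, N4, N9 and C6, and the formal charges are gone. C6 now holds four different substituents, namely N9, C7, the methyl group and its hydrogen, and the drawing gives that centre one definite configuration. The barriers told here are electronic energies, all at B3LYP-D3(BJ)/def2-SVP; every barrier is taken from the separated molecules; the structures are the gas-phase ones throughout, and a solvent model is laid on them in single-point calculations. For this step a barrier of 13.6 kcal/mol in a conductor-like polarizable continuum model of acetonitrile stands beside one of 13.3 kcal/mol in the SMD (solvation model based on density) continuum model of acetonitrile: the change of model shifts the barrier by -0.3 kcal/mol. Taking the 520 counted steps of the class together, this change of model moves the barrier by -0.8 kcal/mol in the median; -1.3 kcal/mol to -0.2 kcal/mol covers eight of ten steps; this step belongs to those counted and lies within that span. When a further step of the class is taken up, the barrier in the conductor-like model of acetonitrile less 0.8 kcal/mol serves as the estimate of the one in the SMD model of acetonitrile; the margin on that is 0.6 kcal/mol (so far does the span reach from its median); what the margin covers is the shift's spread among the counted steps, not a model's error; more than half of the median shift is margin here (0.6 kcal/mol of 0.8 kcal/mol): the direction carries to a further step, the size much less so. Worked through for this step, 13.6 kcal/mol less 0.8 kcal/mol equals 12.8 kcal/mol, while the SMD model of acetonitrile gives 13.3 kcal/mol, so that 0.5 kcal/mol lies between the two, inside the margin; without the 0.8 kcal/mol of the rule the gap is 0.3 kcal/mol, the smaller of the two: here the 0.8 kcal/mol takes the estimate further off.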